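Notes to self on the ring opening by water, starting at the reactant end with every bond still as drawn. The ring compound is `C[CH:3]1NC(N)[C:8]1=O`, a ring of four atoms: C3, a nitrogen, the carbon that carries the amino group, and the carbonyl carbon C8. C3 also bears a methyl group. The other partner is water, `[OH2:5]`. The product is `C[CH2:3]NC(N)[C:8](=O)[OH:5]`, an open chain in which C8 has become the carbon of a carboxylic acid group and C3 is a methylene carbon of an ethyl group on nitrogen.

Reading the two sides against each other gives four bonds that change. C3-C8 breaks, which opens the ring. O5-H5 breaks, which splits the water. C8-O5 forms and gives the acid its hydroxyl oxygen. C3-H5 forms and puts the water's hydrogen on carbon. At the transition state the reacting atoms C3, C8, O5 and H5 form a ring of four atoms.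

Questions to carry along the path. Where do the four atoms stand at the start of the stretch in which the bonds change, and what is the energy there? Where does the transition state lie? How high is the barrier? Does H5 leave O5 and arrive at C3 in one motion? How does the molecule look beyond the top?

Two conventions to note down for rereading. On the energies: barriers are counted from the complex of the two partners; unless something else is named they are given in electronic energy, in the gas phase, at B3LYP-D3(BJ)/def2-SVP. Also, bond orders are Wiberg bond orders in the IAO basis.

At the start of the stretch, the things to look at are the distance from the water oxygen to the carbonyl carbon and the distance from H5 to C3. In the calculation, 1% into the stretch of the path in which the bonds change, the electronic energy at B3LYP-D3(BJ)/def2-SVP in the gas phase stands at 13.2 kcal/mol above the complex of the two partners; C3-H5 is 2.49 Å long (bond order 0.00), C8-O5 is 2.06 Å long (0.19), O5-H5 is 0.96 Å long (0.87), C3-C8 is 1.60 Å long (0.88).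

Next, the location of the top. Along this coordinate the transition state lies at 61% of the stretch of the path in which the bonds change. Its height comes out as a 52.1 kcal/mol barrier in electronic energy above the complex of the two partners at B3LYP-D3(BJ)/def2-SVP in the gas phase. A single point on the same geometry has a 58.2 kcal/mol barrier in electronic energy above the complex of the two partners at ωB97M-V/def2-TZVP//B3LYP-D3(BJ)/def2-SVP in the gas phase.

Now to the product side of the top. Look at what holds H5 there, and at what remains between the two ring carbons. The computed path says that 74% into the stretch of the path in which the bonds change, the electronic energy at B3LYP-D3(BJ)/def2-SVP in the gas phase stands at 28.8 kcal/mol above the complex of the two partners; C3-H5 is 1.17 Å long (bond order 0.72), C8-O5 is 1.61 Å long (0.77), O5-H5 is 1.53 Å long (0.10), C3-C8 is 2.16 Å long (0.09).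

That leaves the question on the hydrogen transfer, the two bonds that share H5. For this pair the bond orders show that along the path O5-H5 and C3-H5 change together.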